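The bonds to make and break can be read off `C/[C:4](=[CH:9]/[C:2](c1cc(F)cc(F)c1)=[O:3])[O:6][SiH3:1]>>C[C:4](/[CH:9]=[C:2](/c1cc(F)cc(F)c1)[O:3][SiH3:1])=[O:6]`: O3-Si1 forms and O6-Si1 breaks. The step drawn here, read from left to right, is a 1,5-shift of a silyl group between the two oxygens of a silyl enol ether of a 1,3-dicarbonyl compound. Start on the left. The reactant is an open-chain molecule with an oxygen at each end of a three-carbon stretch, C4, C9 and C2. C4 carries a methyl group and O6, and O6 carries the silyl group, whose silicon Si1 bears three hydrogens. C4 is joined by a double bond to C9, which bears one hydrogen. C9 is joined by a single bond to C2, the ketone carbon, with O3 as its carbonyl oxygen. C2 also bears a phenyl ring with a fluorine on each of the two ring carbons meta to C2. As drawn, O6 and C2 stand on the same side of the C4-C9 double bond. Neither side carries a formal charge, and the two molecules are isomers. The methyl group, the hydrogen on C9 and the fluorinated ring stay where they are. Now the other four bonds on the chain. C2-C9 rises to a double bond and C4-O6 rises to a double bond, while O3-C2 drops to a single bond and C9-C4 drops to a single bond. In the product, O3 carries the silyl group and C4 is the ketone carbon, bearing the methyl group and O6. As drawn, O3 and C4 stand on the same side of the new C2-C9 double bond. Counted from the reactant at its lowest located minimum: electronic energies, gas phase, geometries from B3LYP-D3(BJ)/def2-SVP throughout. This step's barrier reads 4.8 kcal/mol at B3LYP-D3(BJ)/def2-SVP and 4.9 kcal/mol at ωB97M-V/def2-TZVP, a move by +0.1 kcal/mol. The 100 steps of its class computed alike show +0.1 kcal/mol in the median for that change, eight of ten between -0.4 kcal/mol and +0.6 kcal/mol: this step lies inside that span. A small median move, +0.1 kcal/mol: what counts on a next step of this class computed alike is the allowance, 0.5 kcal/mol around the barrier at B3LYP-D3(BJ)/def2-SVP with the median added: it held in eight of ten or more of these steps. On this step itself 4.8 kcal/mol with the median added gives 4.9 kcal/mol, 0.0 kcal/mol from the 4.9 kcal/mol at ωB97M-V/def2-TZVP: within that allowance; taken as it is, the barrier at B3LYP-D3(BJ)/def2-SVP misses that at ωB97M-V/def2-TZVP by 0.1 kcal/mol; this step is one of the 100 steps counted.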